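Notes to self on this one: start with the drawn structures. In `CC(C)/[CH:5]=[S+:7]/[O-:1]` C5 carries an isopropyl group and one hydrogen and is double-bonded to S7, which bears the formal positive charge; O1 sits on S7 and bears the formal negative charge. In `C[C:9]#[C:4]c1ccco1` the triple bond runs between C9, which carries a methyl group, and C4, which carries a furyl ring joined through the ring carbon next to the ring oxygen.

The three atoms C5, S7 and O1 add across the two alkyne carbons, and a new ring of five atoms closes. The fork is which alkyne carbon goes where. On path 1, C5-C9 forms and O1-C4 forms. On path 2, C5-C4 forms and O1-C9 forms. On both, C5-S7 drops to a single bond and C4-C9 drops to a double bond. Path 1 ends at `C[C:9]1=[C:4](c2ccco2)[O:1][S:7][C@H:5]1C(C)C`, with the furyl ring on the ring carbon bound to O1; path 2 ends at `C[C:9]1=[C:4](c2ccco2)[C@@H:5](C(C)C)[S:7][O:1]1`, with the furyl ring on the ring carbon bound to C5.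

The forecaster reasoned that O1 would be the electron-rich end of the three-atom unit and that C5 would be its electron-poor end. It expected the furyl ring to donate into the triple bond and make C9 the nucleophilic alkyne carbon. The forecaster reasoned that C9 should then pair with C5 and O1 with C4, the pairing of path 1. It also expected the isopropyl group on C5 to be pressed against the furyl ring on path 2. The forecaster expected that path 1 would have the lower barrier, and it guessed a figure for the gap.

The level is ωB97M-V/def2-TZVP//B3LYP-D3(BJ)/def2-SVP in the gas phase and the energies are given in electronic energy, unless something else is named; a barrier is counted from the separated molecules. On the two barriers, the blind forecast that path 1 would have the lower barrier does not hold: the barrier in electronic energy above the separated molecules at ωB97M-V/def2-TZVP//B3LYP-D3(BJ)/def2-SVP in the gas phase on path 1, 24.1 kcal/mol, is higher than that on path 2, 20.4 kcal/mol. The blind forecast of 3.0 kcal/mol for the gap by which path 1 would lie below the other, both barriers taken in electronic energy above the separated molecules at ωB97M-V/def2-TZVP//B3LYP-D3(BJ)/def2-SVP in the gas phase, came out 6.7 kcal/mol too large.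

Taken straight from the calculation, the barrier in electronic energy above the separated molecules at ωB97M-V/def2-TZVP//B3LYP-D3(BJ)/def2-SVP in the gas phase of path 1 lies 3.7 kcal/mol above that of path 2. Path 2 is favoured over path 1, of the paths computed.

What about the two products? The reaction energy in electronic energy between the separate, relaxed molecules of the two sides at ωB97M-V/def2-TZVP//B3LYP-D3(BJ)/def2-SVP in the gas phase on path 2, -55.0 kcal/mol, is lower than that on path 1, -51.7 kcal/mol.

Next, what sets the two transition states apart. At each one the reacting atoms form a ring of five atoms: C5, S7, O1 and the two alkyne carbons. The bond orders are of Wiberg's kind, in the IAO basis and the charges are IAO charges, at B3LYP-D3(BJ)/def2-SVP. For the position along the path, the transition state is early in both paths.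

On path 2 the new bonds are C5-C4 and O1-C9. C5-C4 has covered 30% of the way to its product bond order at the transition state of path 2, and O1-C9 has covered 30% of the way to its product bond order. Read as a pair, at the transition state of path 2, C5-C4 and O1-C9 are about equally far along.

On path 1 the new bonds are C5-C9 and O1-C4. C5-C9 has covered 40% of the way to its product bond order at the transition state of path 1, and O1-C4 has covered 18% of the way to its product bond order. Read the same way, at the transition state of path 1, C5-C9 is further along than O1-C4.

Charges next, atom by atom. For C5, the charge on C5 at the transition state of path 2, -0.26 e, and that at the transition state of path 1, -0.28 e, are about the same. For O1, the charge on O1 at the transition state of path 1, -0.74 e, is more negative than that at the transition state of path 2, -0.70 e. Then the two alkyne carbons, path by path. Path 2 has a charge of -0.13 e on C4 at the transition state of path 2 beside a charge of 0.09 e on C9. Path 1 has a charge of -0.05 e on C9 at the transition state of path 1 beside a charge of 0.00 e on C4.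

For the level that supplied the geometries, the barrier in electronic energy above the separated molecules at B3LYP-D3(BJ)/def2-SVP in the gas phase on path 2, 10.0 kcal/mol, is lower than that on path 1, 13.1 kcal/mol.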